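`[CH2:9]=[NH+:4][CH2-:5].N[C:6](O)=[CH2:1]`

This step needs two new bonds, C6-C5 and C1-C9, and nothing has to be broken outright. C6-C1 drops to a single bond and C9-N4 drops to a single bond, so the drawn product keeps neither double bond.

One reactant is `[CH2:9]=[NH+:4][CH2-:5]`: C9 is doubly bonded to N4, N4 carries the formal plus charge, and C5, on the other side of N4, carries the formal minus charge. The other reactant is `N[C:6](O)=[CH2:1]`, with an amino group and a hydroxyl group on C6 and a methylene end at C1. Read across the arrow, the two ends of the first molecule, C5 and C9, each pick up one end of the second, C6 and C1. The product `N[C:6]1(O)[CH2:1][CH2:9][NH:4][CH2:5]1` is a ring of five atoms, N4, C5, C6, C1 and C9, with the amino and hydroxyl groups still on C6 and with N4 neutral and carrying one hydrogen.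

At the saddle point of this step the reacting atoms form a ring of five atoms. That saddle point and the minima on both sides were optimised at B3LYP-D3(BJ)/def2-SVP, and the other three levels here are single points on those geometries. A barrier in a paper always belongs to some level, and a reader of that paper has to ask what another level makes of it. How high is the barrier for these two molecules? How far does the figure differ from one level to the next?

The level is B3LYP-D3(BJ)/def2-SVP in the gas phase and the energies are given in electronic energy, unless something else is named; a barrier is counted from the separated molecules.

Staying on the same basis set, in electronic energy in the gas phase, the change from B3LYP-D3(BJ)/def2-SVP to B3LYP/def2-SVP//B3LYP-D3(BJ)/def2-SVP raises the barrier, counted from the separated molecules, by 6.5 kcal/mol. With another functional and another basis set, in electronic energy in the gas phase, the change from B3LYP-D3(BJ)/def2-SVP to M06-2X/def2-TZVP//B3LYP-D3(BJ)/def2-SVP raises the barrier, counted from the separated molecules, by 1.7 kcal/mol. Keeping that basis set and changing the functional once more, in electronic energy in the gas phase, the change from B3LYP-D3(BJ)/def2-SVP to ωB97M-V/def2-TZVP//B3LYP-D3(BJ)/def2-SVP raises the barrier, counted from the separated molecules, by 1.7 kcal/mol.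

Now the heights themselves, in the same order of levels, with the geometry's own level at the head.

The barrier in electronic energy above the separated molecules in the gas phase, always with the saddle point and the minima on both sides as optimised at B3LYP-D3(BJ)/def2-SVP, comes to 7.1 kcal/mol at B3LYP-D3(BJ)/def2-SVP, 13.6 kcal/mol at B3LYP/def2-SVP, 8.8 kcal/mol at M06-2X/def2-TZVP and 8.8 kcal/mol at ωB97M-V/def2-TZVP.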